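The question is how high the barrier is on each of the four paths by which `COc1ccco1` can add to `C/C=C\C#N`, and how their transition states compare.

In `CO[c:7]1o[cH:4][cH:8][cH:2]1` the methoxy group sits on C7, a ring carbon next to the ring oxygen. C4 is the other carbon bonded to that oxygen, and it carries a hydrogen. C2 stands next to C7 and C8 next to C4, which gives a ring of five atoms as drawn. In `C/[CH:5]=[CH:6]\C#N` the methyl group sits on C5 and the cyano group on C6, and the two stand cis on the double bond.

The fork lies in which end of the alkene meets which end of the ring. On the endo meta and exo meta paths C7-C5 forms and C4-C6 forms. On the endo ortho and exo ortho paths C7-C6 forms and C4-C5 forms. The two paths of a pair make the same bonds and go by the names endo and exo. On all four paths C2-C8 rises to a double bond, C7-C2 drops to a single bond, C8-C4 drops to a single bond and C5-C6 drops to a single bond. At each transition state the reacting atoms form a ring of six atoms. The endo meta path leads to `CO[C@@]12C=C[C@@H](O1)[C@H](C#N)[C@@H]2C`, the exo meta path to `CO[C@@]12C=C[C@@H](O1)[C@@H](C#N)[C@H]2C`, the endo ortho path to `CO[C@]12C=C[C@H](O1)[C@@H](C)[C@H]2C#N` and the exo ortho path to `CO[C@@]12C=C[C@@H](O1)[C@@H](C)[C@H]2C#N`.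

The forecaster reasoned that the methoxy group would push electron density through the ring and make C4 the richest terminus. It reasoned that the cyano group would make C5 the electrophilic alkene carbon. The forecaster expected that the paths joining C4 to C5 would have the best polarity match, and that the paths joining C4 to C6 would pair the two poles the wrong way. The forecaster expected that both ortho paths would lie below both meta paths. Within each pair the forecaster reasoned that an endo cyano group would gain stabilising overlap with the developing diene system. The forecaster expected that endo would lie below exo in each pair.

For the energies, the level is ωB97M-V/def2-TZVP//B3LYP-D3(BJ)/def2-SVP in the gas phase and the energies are given in electronic energy, unless something else is named; a barrier is counted from the separated molecules. On the four barriers, the blind forecast that the barriers would rise in the order the endo ortho path, the exo ortho path, the endo meta path and the exo meta path holds as far as the calculation tells them apart: in rising order of the barrier in electronic energy above the separated molecules at ωB97M-V/def2-TZVP//B3LYP-D3(BJ)/def2-SVP in the gas phase: the endo ortho path, 17.4 kcal/mol, and the exo ortho path, 18.3 kcal/mol, about the same; the endo meta path, 20.4 kcal/mol; the exo meta path, 22.9 kcal/mol.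

For the two ortho paths, the barrier in electronic energy above the separated molecules at ωB97M-V/def2-TZVP//B3LYP-D3(BJ)/def2-SVP in the gas phase of the endo ortho path and that of the exo ortho path lie 0.9 kcal/mol apart, which counts as about the same. The endo ortho path and the exo ortho path lie too close to name a winner. Between the ortho and the meta paths, the barrier in electronic energy above the separated molecules at ωB97M-V/def2-TZVP//B3LYP-D3(BJ)/def2-SVP in the gas phase of the endo meta path lies 3.0 kcal/mol above that of the endo ortho path. The barrier in electronic energy above the separated molecules at ωB97M-V/def2-TZVP//B3LYP-D3(BJ)/def2-SVP in the gas phase of the exo meta path lies 5.5 kcal/mol above that of the endo ortho path.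

How do the four transition states compare? The answer lies in the two new bonds of each path, in their lengths and in how far they have come. By bond order is meant the Wiberg bond order in the IAO basis, at B3LYP-D3(BJ)/def2-SVP.

The endo ortho path shows 2.40 Å for C7-C6 and 1.90 Å for C4-C5 at the transition state of the endo ortho path. C7-C6 has covered 27% of the way to its product bond order, and C4-C5 has covered 60% of the way to its product bond order. At the transition state of the endo ortho path, C4-C5 is further along than C7-C6.

The exo ortho path has the same pair of new bonds, with 2.58 Å for C7-C6 and 1.87 Å for C4-C5 at the transition state of the exo ortho path. C7-C6 has covered 21% of the way to its product bond order, and C4-C5 has covered 62% of the way to its product bond order. At the transition state of the exo ortho path, C7-C6 is less advanced than C4-C5.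

The meta paths have the other pair of new bonds. The endo meta path shows 2.05 Å for C7-C5 and 2.19 Å for C4-C6 at the transition state of the endo meta path. C7-C5 has covered 49% of the way to its product bond order, and C4-C6 has covered 41% of the way to its product bond order.

The exo meta path comes to 2.08 Å for C7-C5 and 2.14 Å for C4-C6 at the transition state of the exo meta path. C7-C5 has covered 49% of the way to its product bond order, and C4-C6 has covered 45% of the way to its product bond order. C7-C5 and C4-C6 are about equally far along at the transition state of the exo meta path.

As for the position of the saddle point along each path, the transition state is central in all four paths.

The products remain. In rising order of the reaction energy in electronic energy between the separate, relaxed molecules of the two sides at ωB97M-V/def2-TZVP//B3LYP-D3(BJ)/def2-SVP in the gas phase: the endo meta path, -16.3 kcal/mol, and the endo ortho path, -15.9 kcal/mol, about the same; the exo meta path, -14.8 kcal/mol, and the exo ortho path, -14.1 kcal/mol, about the same.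

Does the reaction energy go along with the barrier here?

Among the four paths, in two of the three pairs that differ in both, the lower barrier in electronic energy above the separated molecules at ωB97M-V/def2-TZVP//B3LYP-D3(BJ)/def2-SVP in the gas phase goes with the lower reaction energy between the separate, relaxed molecules of the two sides, in the other one with the higher: the two do not go one way together; in two further pairs the barrier differs though the reaction energy does not.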